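Let us put the step on the board: `N#Cc1c(OCCOC)[c:9]c(nc1)N(C[CH:1]=[CH2:4])C(N1CCCc2cc(CN3C(C)(CN(C)CC3=O)C)c(C=O)nc21)=O>>C(=O)c1c(CN2C(CN(C)CC2(C)C)=O)cc2CCCN(C(N3c4ncc(C#N)c([c:9]4[CH2:4][CH:1]C3)OCCOC)=O)c2n1`. We begin with the left side. C9 is the drawn radical carbon of a pyridine ring and carries no hydrogen. One ring neighbour of C9 bears a methoxyethoxy group, and the carbon beyond that one bears the cyano group. The other ring neighbour of C9 stands next to the ring nitrogen and bears the urea nitrogen. That urea nitrogen carries an allyl group, in which C1 is the inner alkene carbon and C4 the terminal methylene. Its carbonyl joins it to the fused bicyclic part of the molecule, which holds no labelled atom.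

Now the right side. One bond forms, C4-C9, and no bond breaks outright. C4-C1 turns into a single bond, and C1 is the radical carbon of the product. The change drawn is a closure of a six-membered ring by an aryl radical on an allyl group.

How far apart are C4 and C9 at the saddle point, and how long is the alkene bond there? The optimised saddle structure has a C4-C9 distance of 2.30 Å in the transition structure and C4-C1 measuring 1.35 Å in the transition state. Beside that picture we set the alkene of the reactant, with a C4-C1 length of 1.32 Å at the reactant end. The two bonds in the new ring come out as C4-C9 measuring 1.51 Å at the path's product end and C4-C1 measuring 1.49 Å at the end of the path.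

What is the barrier, and where does the step finish? For the energies, counting starts at the minimum at the start of the path, with gas-phase free energy (low modes treated after Grimme, at 298 K and 1 atm). The energies and structures rest on a neural network potential named OrbMol v2. The calculation finds a barrier that comes to 5.2 kcal/mol. For the step as a whole we have a reaction energy of -33.9 kcal/mol from one end of the path to the other. One starting conformer stands behind the barrier. The potential mimics ωB97M-V in def2-TZVPD.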